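`C[C:1]#[N+:4][S-:6].COC(=O)[C:9](SC)=[CH2:3]>>COC(=O)[C@@:9]1(SC)[C:1](C)=[N:4][S:6][CH2:3]1`

`N#CC[C:1]#[N+:4][S-:6].COC(=O)[C:9](SC)=[CH2:3]>>COC(=O)[C@@:9]1(SC)[C:1](CC#N)=[N:4][S:6][CH2:3]1`

The pair shown is made of two reactions of a single class: from left to right as drawn, a 1,3-dipolar cycloaddition of a nitrile sulfide to an alkene each time.

One group separates the two structures: the methyl member has a methyl group on C1, and the cyanomethyl member has a cyanomethyl group there. On the left-hand side of each reaction stand two molecules. One is the nitrile sulfide, a chain in which C1 is triply bonded to N4, which bears a positive formal charge, and N4 is bonded to S6, which bears a negative one. The other, in both members, is an alkene: C9 carries a methylthio group and a methyl ester group and is doubly bonded to the methylene carbon C3. On the right-hand side stands a single molecule without formal charges, with a five-membered ring of C1, N4, S6, C3 and C9. In both members two bonds are new: C1-C9 forms, and S6-C3 forms. No bond is broken: C9-C3 drops to a single bond, and C1-N4, triple on the left-hand side, is double on the right-hand side. The changed group sits directly on C1, an atom whose bonds change, on each side of the reaction. In the methyl member the carbon bonded to C1 carries three hydrogens. In the cyanomethyl member that carbon is a methylene carbon, and the cyano group stands on it, one bond further off from C1.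

Either member's reaction energy is a difference between the separate, relaxed molecules of the two sides: right-hand side less left-hand side; structures are not part of the comparison: reactants and products are those optimised at B3LYP-D3(BJ)/def2-SVP for both levels; the four reaction energies are electronic energies, computed for the gas phase; reaction energies are ranked with their signs, the more negative being the lower, and not ranked at 1.0 kcal/mol or less apart.

At B3LYP/def2-SVP the reaction energy of the methyl member is -31.4 kcal/mol and that of the cyanomethyl member -37.3 kcal/mol, so that the cyanomethyl member lies 5.9 kcal/mol lower.

For the reaction energy at B3LYP-D3(BJ)/def2-SVP the calculation returns -42.1 kcal/mol for the methyl member and -50.0 kcal/mol for the cyanomethyl member; the cyanomethyl member's reaction energy is the lower of the two, by 7.9 kcal/mol.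

The difference, the cyanomethyl member's reaction energy less the methyl member's, is itself a reaction energy: that of a formal exchange, the cyanomethyl member's reaction run forwards and the methyl member's run backwards.

The step from B3LYP/def2-SVP to B3LYP-D3(BJ)/def2-SVP changes the reaction energy of the methyl member by -10.7 kcal/mol and that of the cyanomethyl member by -12.7 kcal/mol; with its sign, the difference is -5.9 kcal/mol before and -7.9 kcal/mol after the change, 2.0 kcal/mol apart.

For this class the count runs over 1,131 pairs, which draw on 621 reactions: one reaction energy shifts by 10.1 kcal/mol and a pair's difference by 0.9 kcal/mol (median sizes); in eight pairs out of ten the difference changes by 1.9 kcal/mol at most; a lower member can be named at B3LYP/def2-SVP in 879 pairs: at B3LYP-D3(BJ)/def2-SVP the same member is lower in 792, the other in 6, and the call is too close in 81; this pair was itself counted.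

On a further pair from this class, no correction is applied: the difference at B3LYP/def2-SVP is taken over at B3LYP-D3(BJ)/def2-SVP, and eight times out of ten that misses by 1.9 kcal/mol or less; the ranking is kept in 792 of 879 ranked pairs; the 0.9 kcal/mol of a difference compares with 10.1 kcal/mol for a reaction energy on its own: at least double; the counts compare one setting with the other and give no verdict on either level.

This pair: a change of 2.0 kcal/mol in the difference, outside the 1.9 kcal/mol that covers eight pairs in ten; the cyanomethyl member stays the lower member, at B3LYP/def2-SVP and at B3LYP-D3(BJ)/def2-SVP.

How often such an estimate holds was counted on some computed cases of the class; for further cases it may hold less often.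

With the geometries unchanged, a better level, ωB97M-V/def2-TZVP, gives reaction energies of -49.0 kcal/mol for the methyl member and -57.1 kcal/mol for the cyanomethyl member.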